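`Clc1cccc([C:2](/[CH:5]=[CH:3]\[CH:4]=[CH2:8])=[O:9])c1`

One bond has to be made in this step, C8-O9, and no bond is broken outright. In the reactant `Clc1cccc([C:2](/[CH:5]=[CH:3]\[CH:4]=[CH2:8])=[O:9])c1` the carbonyl oxygen O9 sits on C2, and from C2 a chain of four carbons runs through C5, C3 and C4 to the terminal methylene carbon C8. Joining C8 to O9 therefore closes a six-membered ring, and the product is `Clc1cccc([C:2]2=[CH:5][CH:3]=[CH:4][CH2:8][O:9]2)c1`. The remaining changes are shifts of the double bonds as drawn. C2-O9 drops to a single bond, as do C3-C5 and C8-C4. C5-C2 rises to a double bond, and C4-C3 rises to a double bond as well. The chlorophenyl group on C2 is drawn the same on both sides of the equation.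

The saddle point of this ring closure and the minima on both sides of it were optimised at B3LYP-D3(BJ)/def2-SVP in the gas phase. Every other level discussed below is a single point on those structures. Two questions are open for this one case. By how much does the barrier differ when the energy is evaluated at each of the other levels? And what does each level give for the reaction energy of a step that only rearranges bonds within one molecule?

As to the convention, what follows is electronic energy at B3LYP-D3(BJ)/def2-SVP in the gas phase wherever nothing else is named, with each barrier counted from the reactant at its lowest located minimum. The shifts are taken in the order of the names of the levels, beginning with the same basis set. Set against B3LYP-D3(BJ)/def2-SVP, B3LYP/def2-SVP//B3LYP-D3(BJ)/def2-SVP raises the barrier, counted from the reactant at its lowest located minimum, by 1.5 kcal/mol, both in electronic energy in the gas phase. Next come the three levels with the other basis set. Set against B3LYP-D3(BJ)/def2-SVP, M06-2X/def2-TZVP//B3LYP-D3(BJ)/def2-SVP raises the barrier, counted from the reactant at its lowest located minimum, by 1.8 kcal/mol, both in electronic energy in the gas phase. Set against B3LYP-D3(BJ)/def2-SVP, PBE0-D3(BJ)/def2-TZVP//B3LYP-D3(BJ)/def2-SVP lowers the barrier, counted from the reactant at its lowest located minimum, by 1.5 kcal/mol, both in electronic energy in the gas phase. Set against B3LYP-D3(BJ)/def2-SVP, ωB97X-D/def2-TZVP//B3LYP-D3(BJ)/def2-SVP raises the barrier, counted from the reactant at its lowest located minimum, by 1.8 kcal/mol, both in electronic energy in the gas phase.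

The barriers themselves can now be set out for the ring closure: with the saddle point and the minima on both sides kept as optimised at B3LYP-D3(BJ)/def2-SVP, the barrier in electronic energy above the reactant at its lowest located minimum in the gas phase comes to 21.5 kcal/mol at B3LYP-D3(BJ)/def2-SVP, 23.0 kcal/mol at B3LYP/def2-SVP, 23.3 kcal/mol at M06-2X/def2-TZVP, 19.9 kcal/mol at PBE0-D3(BJ)/def2-TZVP and 23.3 kcal/mol at ωB97X-D/def2-TZVP.

The reaction energies are a separate matter, and they are given in the same order. For the geometry's own level the calculation finds a reaction energy of -1.0 kcal/mol in electronic energy between the separate, relaxed molecules of the two sides at B3LYP-D3(BJ)/def2-SVP in the gas phase. The second entry is a reaction energy of 0.0 kcal/mol in electronic energy between the separate, relaxed molecules of the two sides at B3LYP/def2-SVP//B3LYP-D3(BJ)/def2-SVP in the gas phase. The third single point yields a reaction energy of -4.5 kcal/mol in electronic energy between the separate, relaxed molecules of the two sides at M06-2X/def2-TZVP//B3LYP-D3(BJ)/def2-SVP in the gas phase. It is succeeded by a reaction energy of -4.6 kcal/mol in electronic energy between the separate, relaxed molecules of the two sides at PBE0-D3(BJ)/def2-TZVP//B3LYP-D3(BJ)/def2-SVP in the gas phase. The series closes with a reaction energy of -2.1 kcal/mol in electronic energy between the separate, relaxed molecules of the two sides at ωB97X-D/def2-TZVP//B3LYP-D3(BJ)/def2-SVP in the gas phase.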